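The bonds that have to be made and changed stand in the reaction as drawn, `COC(=O)[C:1](S(C)(=O)=O)=[N+:4]=[N-:5].c1coc(C[C:6]#[CH:3])n1>>COC(=O)[C@@:1]1(S(C)(=O)=O)[N:4]=[N:5][CH:3]=[C:6]1Cc1ncco1`: two bonds form, C1-C6 and N5-C3, while C1-N4 drops to a single bond and C6-C3 goes from a triple bond to a double bond. As drawn, from left to right, this step is a 1,3-dipolar cycloaddition of a diazo compound to an alkyne.

The diazo compound has its chain of C1, N4 and N5 on a carbon that bears two groups: a methyl ester group and a methylsulfonyl group, whose sulfur carries two oxygens and a methyl group. C1 carries no hydrogen. The alkyne is terminal. C3 carries a hydrogen, and C6 carries a methylene group, which links it to an oxazole ring at the carbon standing between that ring's oxygen and its nitrogen.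

The two ends of each partner are therefore different, and the drawing pairs them in one way. The new bond C1-C6 joins the carbon with the ester and sulfonyl groups to the alkyne carbon with the methylene group. The new bond N5-C3 joins the terminal nitrogen to the alkyne carbon with the hydrogen. No bond is lost outright in this drawing: the changes at C1-N4 and C6-C3 are changes of order, and N4-N5 is drawn as a double bond on both sides of the arrow.

The product is a five-membered ring made up of C1, N4, N5, C3 and C6. In it, C1 is a ring carbon with four different substituents, N4, C6, the ester group and the sulfonyl group, and the product is drawn with one defined configuration at that carbon. C6 still carries the methylene group and C3 its hydrogen. The oxazole ring, the ester group and the sulfonyl group are drawn unchanged, and none of their atoms takes part in the bonds that change.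

The transition state has the reacting atoms in a ring of five atoms, and the ester's carbonyl group is turned s-trans to the reacting C1-N4 double bond. How far have the two forming bonds come at that saddle point, and where does this step stand among its like?

How far a bond has come means the share that it has made of its change in Wiberg bond order between the path's two ends; energies are electronic, at B3LYP-D3(BJ)/def2-SVP, in the gas phase, counted from the complex of the two partners. This step's barrier is 25.8 kcal/mol and its reaction energy -38.6 kcal/mol. The saddle point in numbers: C1-C6 2.31 Å (bond order 0.28) and N5-C3 2.14 Å (bond order 0.34). The 233 steps of its class, computed alike, have a median of 27% for how far the two forming bonds have come at the saddle point, and eight of ten lie between 23% and 30%; here it is 28% on the mean: this step lies inside that span. Of these steps the half with a reaction energy of -44.0 kcal/mol or under has its saddle points at a median of 25%, the other half at 28%: in this class the bonds have come less far at the saddle points of the more downhill steps; this step is of the less downhill half. Three classes, computed alike and ordered by their median reaction energies, each with that median and, behind it, the median of how far the bonds have come at its saddle points: this step's class, 233 steps: -44.0 kcal/mol, 27%; a hetero-Diels-Alder reaction of a diene with a heterodienophile, 614 steps: -15.4 kcal/mol, 43%; an electrocyclic ring opening of a cyclobutene, 210 steps: -9.5 kcal/mol, 45%. Eight of ten or more of the steps of this step's class keep within 4 points of its median; allow for as much on a next step of the class; less far the more downhill that next step is.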